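`C[C:3](=O)[NH:4][CH:6](N)[CH:5](C)C`

Which bonds have to be made and broken among C5-C3, C5-C6, C3-N4 and C6-N4? You read them off the reaction as drawn: `C[C:3](=O)[NH:4][CH:6](N)[CH:5](C)C>>C[C:3](=O)[CH:5](C)C.[H]/[N:4]=[CH:6]\N`. A class here gathers steps in which the same bonds change; in this step a carbon-carbon bond forms, a carbon-carbon bond breaks, a carbon-nitrogen bond breaks and a carbon-nitrogen single bond becomes a double bond; its fellow members are steps that start from one molecule, from two public data sets, recomputed here. Of a structure only the changing bonds, and which of them have an atom in common, decide on membership; 10 non-hydrogen atoms is the largest member's size.

What are you looking at on the left? The reactant is a single molecule, an amide. C3 is its carbonyl carbon, and besides the oxygen and N4 it carries a methyl group. N4 bears one hydrogen and joins that acyl part to C6. What sits on C6? Beyond N4 you find three things: one hydrogen, an amino group and C5. C5 is the methine carbon of an isopropyl group, with two methyl groups and one hydrogen of its own.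

Which atoms react? There are four, C3, N4, C6 and C5, and at the saddle point they form a ring of four atoms.

Now the right-hand side, where you find two molecules. C5-C3 forms, C5-C6 breaks and C3-N4 breaks, and C6-N4 rises to a double bond. C3 now bears C5, which makes the first product a ketone with a methyl group and an isopropyl group on its carbonyl carbon. The second product is an amidine: C6 bears one hydrogen and the amino group, and N4 bears one hydrogen.

The two barriers told here count from the minimum at the reactant end of the path; in this class one molecule passes through the saddle point; all at B3LYP-D3(BJ)/def2-SVP in the gas phase, the geometries and harmonic frequencies too. No vibration is ever at rest; what all of them keep at absolute zero is the zero-point energy, and its change enters the barrier. This step's barrier is 84.5 kcal/mol in electronic energy and 81.6 kcal/mol with zero-point energy: a correction of -2.9 kcal/mol. -3.2 kcal/mol is the median correction over 151 of the class's steps, and -4.2 kcal/mol to -2.4 kcal/mol holds four in five of them; the step told here lies inside that range. An estimate for a further step of the class: its electronic barrier with 3.2 kcal/mol taken off, give or take 1.0 kcal/mol; at least four counted steps in five bear that out. For this step the median correction gives 81.3 kcal/mol, the computed barrier 81.6 kcal/mol: a gap of 0.3 kcal/mol, inside the margin.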